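All the forecaster could see were the drawn structures, the bonds that change, the level, the medium and the question put to it; every number of the calculation stayed out of its sight. The step as drawn is `c1ccc([C:6]#[N+:8][CH2-:2])cc1.c1csc([C:9]#[CH:5])c1>>c1ccc([C:6]2=[N:8][CH2:2][CH:5]=[C:9]2c2cccs2)cc1`. As drawn, from left to right, this step is a 1,3-dipolar cycloaddition of a nitrile ylide to an alkyne. Partner A is `[CH2-:2][N+:8]#[C:6]c1ccccc1`, which bears C2, C6 and N8, and partner B is `[CH:5]#[C:9]c1cccs1`, which bears C5 and C9.

Start with what the drawing itself tells a bench chemist. In partner A a phenyl ring sits on C6, N8 is bonded to C6, and the methylene end C2 is bonded to N8 and carries the formal minus charge, with the formal plus charge on N8. In partner B a thiophene ring sits on C9, and C5 is the end of the alkyne with its one hydrogen. The product holds a five-membered ring with one nitrogen in it. Partner A brings three atoms of that ring and partner B brings two. Two bonds form, C6-C9 and C2-C5. The drawn product has a double bond between C6 and N8 and another between C5 and C9, and C2 is now a plain ring methylene.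

The forecaster reasoned that C2 would carry the negative charge and the largest orbital coefficient, but it was probably mistaken about the coefficient, which in the HOMO of such a nitrile ylide is usually largest on the nitrile carbon, C6. It expected C5 to be the more accessible end of the alkyne. It thought the thiophene ring would shield C9 and make that end reluctant to bond. The forecaster concluded that C2-C5 should be the shorter of the two new contacts at the saddle point, and it expected C6-C9 to stay the longer one. The forecaster reasoned that a very reactive ylide and a steeply downhill reaction should keep the barrier low. It concluded that such a path would have an early transition state with long forming bonds.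

Now to what came out of the calculation, beginning with the overall course of the step: the path runs in one stage. Where do the two new contacts stand at the saddle point? The optimised structure has C6-C9 at 2.55 Å at the transition state. The forecast of 2.75 Å for C6-C9 turned out 0.20 Å too long. The other contact in the ring closure is C2-C5 at 2.41 Å. The forecast of 2.22 Å for C2-C5 turned out 0.19 Å too short. For scale, the finished ring carries C6-C9 at 1.50 Å at the product end of the path and C2-C5 at 1.50 Å.

Distances alone tell a chemist only part of the story, and bond orders are the next thing to read. Charges are IAO charges and bond orders are Wiberg bond orders in the IAO basis, at B3LYP-D3(BJ)/def2-SVP. The new contacts show a C6-C9 bond order of 0.16 at the transition state and a C2-C5 bond order of 0.23. The bonds already present in the partners have their own figures, a C9-C5 bond order of 2.57 and a C2-N8 bond order of 1.44. How far has each new bond come? C6-C9 has covered 15% of the way to its product bond order, and C2-C5 has covered 22% of the way to its product bond order. On average the two forming bonds stand at 19% of their change in bond order. The blind forecast that the transition state would be early holds: the saddle point is early.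

Next comes the traffic of electrons between the two molecules. At this point partner A has given up 0.14 e of charge at the transition state, and partner B has taken up 0.14 e of charge at the transition state. The frontier orbitals on one side are the HOMO of partner A at -5.4 eV at B3LYP-D3(BJ)/def2-SVP and the LUMO of partner A at -1.6 eV at B3LYP-D3(BJ)/def2-SVP. On the other side stand the HOMO of partner B at -6.3 eV at B3LYP-D3(BJ)/def2-SVP and the LUMO of partner B at -1.3 eV at B3LYP-D3(BJ)/def2-SVP. The gap from the HOMO of partner B to the LUMO of partner A at B3LYP-D3(BJ)/def2-SVP, 4.7 eV, is larger than the gap from the HOMO of partner A to the LUMO of partner B at B3LYP-D3(BJ)/def2-SVP, 4.2 eV.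

Now to the energies. What follows is free energy (harmonic, 1 atm) at ωB97M-V/def2-TZVP on geometries from B3LYP-D3(BJ)/def2-SVP in the gas phase, with each barrier counted from the complex of the two partners, wherever nothing else is named. What does each molecule pay to reach its shape at the saddle point? The ylide side asks for 10.1 kcal/mol of electronic energy to distort partner A into its transition-state shape at B3LYP-D3(BJ)/def2-SVP in the gas phase. The alkyne side asks for 6.4 kcal/mol of electronic energy to distort partner B into its transition-state shape at B3LYP-D3(BJ)/def2-SVP in the gas phase. Against these stands an electronic interaction energy of -13.5 kcal/mol between the two distorted partners at the transition state at B3LYP-D3(BJ)/def2-SVP in the gas phase. The 10.1 kcal/mol of electronic energy to distort partner A, the 6.4 kcal/mol of electronic energy to distort partner B and the electronic interaction energy of -13.5 kcal/mol between them add up to the barrier of 3.0 kcal/mol in electronic energy above the separated molecules at B3LYP-D3(BJ)/def2-SVP in the gas phase. The whole step comes with a -81.2 kcal/mol reaction energy at ωB97M-V/def2-TZVP//B3LYP-D3(BJ)/def2-SVP in the gas phase, in free energy (harmonic, 1 atm), between the minima at the two ends of the path. How high is the climb from the complex? The calculation comes to a barrier of 14.1 kcal/mol at ωB97M-V/def2-TZVP//B3LYP-D3(BJ)/def2-SVP in the gas phase, in free energy (harmonic, 1 atm), above the complex of the two partners. The blind forecast of 11.0 kcal/mol for the barrier in free energy (harmonic, 1 atm) above the complex of the two partners at ωB97M-V/def2-TZVP//B3LYP-D3(BJ)/def2-SVP in the gas phase turned out 3.1 kcal/mol too low.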